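What barrier and what transition state does the step `O=[N+]([O-])c1ccc([C:9]#[N+:6][CH2-:5])cc1.c1cc([C:2]#[CH:8])co1>>O=[N+]([O-])c1ccc([C:9]2=[N:6][CH2:5][CH:8]=[C:2]2c2ccoc2)cc1` have?

The forecaster thought of the chain C9, N6 and C5 as a dipole that would add across the triple bond between C2 and C8. The step drawn here, read from left to right, is a 1,3-dipolar cycloaddition of a nitrile ylide to an alkyne. Partner A is `[CH2-:5][N+:6]#[C:9]c1ccc([N+](=O)[O-])cc1`, which bears C5, N6 and C9, and partner B is `[CH:8]#[C:2]c1ccoc1`, which bears C2 and C8.

In partner A, C9 bears a benzene ring with a nitro group in the para position, C9 is bonded to N6, and N6 is bonded to C5, a methylene end. The drawing puts a positive charge on N6 and a negative charge on C5. In partner B, C2 bears a furan ring, and C8 is the terminal alkyne carbon with its hydrogen. Two bonds form, C9-C2 and C5-C8, and each joins carbon to carbon. The product `O=[N+]([O-])c1ccc([C:9]2=[N:6][CH2:5][CH:8]=[C:2]2c2ccoc2)cc1` holds a new five-membered ring. In that ring C9 is doubly bonded to N6, C2 is doubly bonded to C8, and C5 is a methylene carbon. The nitro group and the furan ring are carried through unchanged.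

The forecaster reasoned that the para-nitrophenyl group on C9 would pull electron density out of the dipole. That pull should make the dipole somewhat less nucleophilic, but it was expected to stay highly reactive. The forecaster judged the furyl group on C2 mildly electron-rich, so it expected the alkyne to be only moderately activated. The forecaster reasoned from these points to a value for the barrier above the separated molecules. The forecaster pictured the two new bonds as unequal. The forecaster took C5 for the nucleophilic end, probably mistakenly, since in a nitrile ylide that is usually the nitrile carbon, here C9; on the forecaster's premise C5 should attack the terminal carbon C8, and that contact was expected to be the closer one. C9 should approach C2 at a longer distance because the forecaster assumed, on the same probably mistaken premise, a smaller coefficient at C9. The forecaster judged the reaction strongly exothermic, so it expected an early transition state with long partial bonds.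

The answer has three parts: the energy of the step, the distances at the saddle point and the progress of the bonds. The energy comes first. What follows is electronic energy at ωB97M-V/def2-TZVP on geometries from B3LYP-D3(BJ)/def2-SVP in the gas phase wherever nothing else is named, with each barrier counted from the separated molecules. Across the whole step the calculation gives a -96.7 kcal/mol reaction energy in electronic energy between the separate, relaxed molecules of the two sides at ωB97M-V/def2-TZVP//B3LYP-D3(BJ)/def2-SVP in the gas phase. The saddle point between the two ends carries a single imaginary frequency of 402i cm-1, and the path runs in one stage.

How high is the climb to that saddle point? Keeping the structures of the saddle point and of the minima on both sides as B3LYP-D3(BJ)/def2-SVP gave them, the barrier in electronic energy above the separated molecules in the gas phase is 3.2 kcal/mol at B3LYP-D3(BJ)/def2-SVP, 13.2 kcal/mol at B3LYP/6-31G(d), 5.2 kcal/mol at B3LYP-D3(BJ)/def2-TZVP, 5.8 kcal/mol at M06-2X/6-31G(d) and 8.4 kcal/mol at ωB97M-V/def2-TZVP. The blind forecast of 9.0 kcal/mol for the barrier in electronic energy above the separated molecules at ωB97M-V/def2-TZVP//B3LYP-D3(BJ)/def2-SVP in the gas phase was 0.6 kcal/mol too high, which counts as a hit.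

Now the distances between the reacting carbons. The optimised structure has C9-C2 measuring 2.58 Å at the transition state. The forecast of 2.85 Å for C9-C2 was 0.27 Å too long. The other forming bond comes out with C5-C8 measuring 2.35 Å. The forecast of 2.25 Å for C5-C8 was 0.10 Å too short, which counts as a hit. The same two bonds reach C9-C2 measuring 1.49 Å at the product end of the path and C5-C8 measuring 1.50 Å.

For the last part a definition is needed: by bond order is meant the Wiberg bond order in the IAO basis, by charge the IAO charge, at B3LYP-D3(BJ)/def2-SVP. The two forming bonds stand with a C9-C2 bond order of 0.13 at the transition state and a C5-C8 bond order of 0.26. The bonds of the old framework show a C2-C8 bond order of 2.58 and a C5-N6 bond order of 1.37. Charge crosses between the molecules as well: partner A has given up 0.10 e of charge at the transition state, and partner B has taken up 0.10 e of charge at the transition state. Across the saddle point the motion is shared: C9-C2 makes up 28% of the stretching of the two forming bonds in the imaginary mode, and C5-C8 makes up 72% of the stretching of the two forming bonds in the imaginary mode.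

How far have the bonds come on their way to the product? C9-C2 has covered 12% of the way to its product bond order at the transition state, and C5-C8 has covered 25% of the way to its product bond order. Along the path C9-C2 lags behind C5-C8. On average the two forming bonds stand at 19% of their change in bond order at the transition state. The blind forecast that the transition state would be early holds: the saddle point is early.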